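Let us read the drawing and see what sits on the reacting atoms: `s1c2c(c(Cl)c1[C@@]([O-:5])([NH+:6]1CCCC1)OCC(F)(F)F)scc2Br.c1cc[c:4](=[O:8])[nH:1]c1>>c1(Cl)c([C@@](OCC(F)(F)F)([OH:5])[N:6]2CCCC2)sc2c(csc21)Br.c1cc[n:1][c:4]([OH:8])c1`. In the substrate, one carbon carries four groups: O5 with a formal negative charge, N6 with a formal positive charge, a trifluoroethoxy group, and two fused thiophene rings bearing a chlorine and a bromine. N6 belongs to a five-membered ring and bears H6. In the pyridone, N1 bears H1, and its ring neighbour C4 carries O8 as a carbonyl oxygen. We count two bonds that form, O5-H1 and H6-O8, and two that break, N6-H6 and N1-H1. In the products, the former H1 sits on O5 and the former H6 sits on O8, the formal charges on O5 and N6 are gone, and N1 carries no hydrogen.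

What happens here is a proton relay by way of 2-pyridone that turns a zwitterionic tetrahedral adduct into the neutral form.

What should we expect from the structures alone? The forecaster reasoned that the separated charges of the substrate would be very costly. It expected that neutralising them should release much energy, and that turning the pyridone into its hydroxy form should repay only part of it. The forecaster argued that the barrier should lie mainly in moving H6 off N6. The forecaster pictured H6 in flight at the saddle point, somewhat nearer N6 than O8.

Now we compare the pictures, beginning with the two nitrogen-hydrogen bonds that break. In the reactants we have N6-H6 of length 1.05 Å at the reactant end of the path, with N1-H1 measuring 1.05 Å at the path's start. Turning to the saddle point, N6-H6 in the transition state, 1.14 Å, is shorter than N1-H1, 1.35 Å. The blind guess of 1.20 Å for N6-H6 in the transition state turned out 0.06 Å too long.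

The two oxygen-hydrogen bonds that form come next: O5-H1 at the transition state, 1.15 Å, is shorter than H6-O8, 1.38 Å. Concerning H6 and its new partner, the blind guess of 1.33 Å for H6-O8 in the transition structure came out 0.05 Å too short. Set beside these, the products have O5-H1 at 1.00 Å at the path's product end and an H6-O8 distance of 1.00 Å at the product end.

We want a second measure of the same bonds. The bond orders are Wiberg values, by GFN2-xTB. Around H1, the saddle point has an O5-H1 bond order of 0.50 at the saddle point and an N1-H1 bond order of 0.37. Around H6, we find an N6-H6 bond order of 0.62 and an H6-O8 bond order of 0.27. Within the pyridone, the saddle point shows an O8-C4 bond order of 1.35.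

Now for the energy. Gas-phase electronic energy is meant, counted from the minimum on the reactant side, unless noted; at the reactant end the molecules form one complex. OrbMol v2 (a neural network potential) supplied energies and coordinates. For this step, the calculation arrives at a barrier that comes to 5.3 kcal/mol. The blind forecast of 3.0 kcal/mol for the barrier lay 2.3 kcal/mol too low. The balance of the step is a reaction energy that comes to -1.0 kcal/mol between the minima at either end, the products staying together as one complex. The path was followed from one starting conformer. The potential approximates ωB97M-V in def2-TZVPD. One shift fitted to DFT on steps of this kind lowered the energy of the saddle point by three tenths of a kcal/mol.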